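How high is the barrier on each of the two ways in which `[O-]/[S+]=C/C1CCCC1` can add to `C#CC(F)(F)F`, and how do the two transition states compare?

In `C1CCC(/[CH:7]=[S+:6]/[O-:2])C1` the cyclopentyl group and one hydrogen sit on C7, C7 is doubly bonded to S6, and S6 carries O2. S6 bears a formal positive charge and O2 a formal negative one. In `FC(F)(F)[C:4]#[CH:8]` the trifluoromethyl group sits on C4 and a hydrogen sits on C8, with a triple bond between the two carbons. C7 and O2 are the ends of the chain C7, S6, O2, and either end can reach either alkyne carbon, so there are two paths.

On the substituted carbon at oxygen path, C7-C8 and O2-C4 form. That closes the ring of `FC(F)(F)[C:4]1=[CH:8][C@H:7](C2CCCC2)[S:6][O:2]1`, with the trifluoromethyl-bearing carbon bonded to oxygen. On the substituted carbon at carbon path, C7-C4 and O2-C8 form. That closes the ring of `FC(F)(F)[C:4]1=[CH:8][O:2][S:6][C@H:7]1C1CCCC1`, with the trifluoromethyl-bearing carbon bonded to C7. In both paths C7-S6 drops to a single bond, and the triple bond between C4 and C8 drops to a double bond. Each product holds a five-membered ring. At each transition state the reacting atoms form a ring of five atoms.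

From the structures the forecaster reasoned that the trifluoromethyl group would make the alkyne the electron-poor partner. The forecaster thought that the main interaction would be between the filled frontier orbital of the three-atom chain and the empty orbital of the alkyne. It reasoned that O2 would be the nucleophilic end of the chain and C7 the electrophilic end. On the alkyne, C8 should be the electrophilic carbon and C4 the less electrophilic one. The forecaster expected that pairing O2 with C8 and C7 with C4 would suit both new bonds, while the opposite pairing should be mismatched. Joining C7 to C4 should place the cyclopentyl and trifluoromethyl groups on neighbouring atoms and should carry a penalty, but the forecaster judged that the electronic match would outweigh it. The forecaster expected that the substituted carbon at carbon path would have the lower barrier, and that the penalty would reduce the gap somewhat.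

Energies are given in electronic energy at ωB97M-V/def2-TZVP//B3LYP-D3(BJ)/def2-SVP in the gas phase, unless something else is named, and a barrier is counted from the separated molecules.

The blind forecast that the substituted carbon at carbon path would have the lower barrier holds: the barrier in electronic energy above the separated molecules at ωB97M-V/def2-TZVP//B3LYP-D3(BJ)/def2-SVP in the gas phase on the substituted carbon at carbon path, 16.6 kcal/mol, is lower than that on the substituted carbon at oxygen path, 19.4 kcal/mol.

On the gap between the two, the blind forecast of 2.5 kcal/mol for the gap by which the substituted carbon at carbon path would lie below the other, both barriers taken in electronic energy above the separated molecules at ωB97M-V/def2-TZVP//B3LYP-D3(BJ)/def2-SVP in the gas phase, came out 0.3 kcal/mol too small, which counts as a hit. As a plain difference of barriers, the barrier in electronic energy above the separated molecules at ωB97M-V/def2-TZVP//B3LYP-D3(BJ)/def2-SVP in the gas phase of the substituted carbon at carbon path lies 2.8 kcal/mol below that of the substituted carbon at oxygen path. The substituted carbon at carbon path is favoured over the substituted carbon at oxygen path, of the paths computed.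

What then sets the two transition states apart? By bond order is meant the Wiberg bond order in the IAO basis, by charge the IAO charge, at B3LYP-D3(BJ)/def2-SVP. The transition state is early in both paths.

Next come the new bonds. In the orientation that joins C7 to C8, C7-C8 stands at 32% of its change in bond order at the transition state of the substituted carbon at oxygen path, and O2-C4 stands at 25% of its change in bond order. In the orientation that joins C7 to C4, C7-C4 stands at 28% of its change in bond order at the transition state of the substituted carbon at carbon path, and O2-C8 stands at 30% of its change in bond order. At the transition state of the substituted carbon at carbon path, O2-C8 and C7-C4 are about equally far along.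

For the ends of the chain, the two paths are about the same in the charge on C7 and the charge on O2, all at the transition state. The alkyne carbons remain to be looked at. The carbon that meets C7 shows -0.21 e on C8 at the transition state of the substituted carbon at oxygen path, and its neighbour shows -0.02 e on C4. Across the fork, the carbon that meets C7 shows -0.18 e on C4 at the transition state of the substituted carbon at carbon path, and its neighbour shows -0.06 e on C8.

The two products stand at the end of the two paths. The reaction energy in electronic energy between the separate, relaxed molecules of the two sides at ωB97M-V/def2-TZVP//B3LYP-D3(BJ)/def2-SVP in the gas phase on the substituted carbon at oxygen path, -57.6 kcal/mol, is higher than that on the substituted carbon at carbon path, -61.2 kcal/mol.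

The functional used for the geometries gives its own pair of barriers: the barrier in electronic energy above the separated molecules at B3LYP-D3(BJ)/def2-SVP in the gas phase on the substituted carbon at oxygen path, 9.1 kcal/mol, is higher than that on the substituted carbon at carbon path, 5.3 kcal/mol.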